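How far has each bond at the reacting carbon changed at the saddle point, and what does reaching that structure cost? Here is the reaction as drawn: `N1(c2n[c:5](ccc2)[Cl:8])NC(=O)NCC1.c1[c:2]([O-:3])cccc1>>c1cc[c:2](cc1)[O:3][c:5]1nc(N2CCNC(=O)N2)ccc1.[Cl-:8]`. What happens here is an attack by an anionic nucleophile at an aromatic carbon that bears a halogen.

Read the labels with me. C5 belongs to a six-membered ring that holds one nitrogen, and that nitrogen is bonded directly to C5. C5 also bears Cl8. The ring carbon on the other side of that nitrogen carries a second six-membered ring, which holds three nitrogens and a carbonyl group. In the other partner, O3 bears the negative charge and is bonded to C2 of a benzene ring.

What has to change? One bond forms, C5-O3, and one breaks, C5-Cl8. In the products, O3 bridges two rings and the chlorine is a chloride ion. That leaves you three questions for the transition state. Does C5 hold both O3 and Cl8 there? How long is each bond? Which partner gives electrons?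

Begin with the carbon-chlorine bond: the substrate has C5-Cl8 at 1.75 Å at the start of the path. The saddle point has C5-O3 at 1.80 Å and C5-Cl8 at 1.81 Å in the transition state. Beside that, set a C5-O3 distance of 1.36 Å at the product end.

And how far has each bond changed? A word on terms: GFN2-xTB supplied the Wiberg bond orders and the charges. The saddle point has a C5-O3 bond order of 0.48 at the saddle and a C5-Cl8 bond order of 0.87. On the other side of O3 stands a C2-O3 bond order of 1.22.

Who gives the electrons? The phenoxide has given up charge at the saddle point, and the substrate has taken up charge at the transition state.

Now for the cost. The zero is the complex of both partners, in gas-phase electronic energy, if nothing else is said. A neural network potential named OrbMol v2 gave energies and coordinates. How high is the step? The calculation returns a barrier that comes to 19.3 kcal/mol. And the products? For the step as a whole, you have a reaction energy that comes to -19.4 kcal/mol between the two end minima, with the products together as one complex. The barrier rests on a single starting conformer. The potential imitates ωB97M-V/def2-TZVPD. To agree with DFT on steps of this kind, the energy of the saddle point was lowered by three tenths of a kcal/mol.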